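`FC(F)(F)[C:4]([CH:5]=[CH2:9])=[CH2:3].N#C[C:1]#[CH:8]`

The cyano group sits on C1 of the triple bond, with C8 as its bare end, and the trifluoromethyl group sits on C4 of the diene, next to the methylene end C3: `FC(F)(F)[C:4]([CH:5]=[CH2:9])=[CH2:3].N#C[C:1]#[CH:8]>>N#C[C:1]1=[CH:8][CH2:9][CH:5]=[C:4](C(F)(F)F)[CH2:3]1`.

As drawn, from left to right, this step is a Diels-Alder reaction with an alkyne as the dienophile.

Which bonds must change? Two bonds form, C9-C8 and C3-C1. C9-C5 and C4-C3 drop to single bonds, C5-C4 rises to a double bond, and C8-C1 is drawn as a double bond in the product. The reacting atoms form a ring of six atoms at the transition state.

What barrier should these groups give? The forecaster reasoned that the cyano group drained electron density from the alkyne and lowered its empty orbital. It thought that the diene would supply electrons from its filled orbital. The forecaster argued that the trifluoromethyl group on C4 also withdrew from the diene and dampened its donor character. The polarization should then help less than with an unsubstituted diene. The forecaster reasoned that the linear triple bond would have to bend at both reacting carbons. It concluded that the barrier should lie above that of the most activated diene-alkene pairs and below that of an unactivated pairing.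

What of the energy released? The forecaster reasoned that turning two pi bonds into two single bonds in a ring would be strongly exothermic. It expected a larger gain with an alkyne than with an alkene, and it thought that conjugation of the cyano group with the new double bond would add a little more.

How high is the saddle point? Unless the sentence names something else, read every energy as electronic energy at ωB97M-V/def2-TZVP on geometries from B3LYP-D3(BJ)/def2-SVP in the gas phase and every barrier as measured from the separated molecules. The calculation finds an 18.8 kcal/mol barrier at ωB97M-V/def2-TZVP//B3LYP-D3(BJ)/def2-SVP in the gas phase, in electronic energy, above the separated molecules. The blind forecast of 22.0 kcal/mol for the barrier in electronic energy above the separated molecules at ωB97M-V/def2-TZVP//B3LYP-D3(BJ)/def2-SVP in the gas phase lies 3.2 kcal/mol over the calculated value.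

From where is that climb counted? The partners also form a complex, and that minimum is a second starting point. The same saddle point carries a 21.8 kcal/mol barrier at ωB97M-V/def2-TZVP//B3LYP-D3(BJ)/def2-SVP in the gas phase, in electronic energy, above the complex of the two partners. The two starting points can be compared once more on the method that made the geometries. Counted from the complex of the two partners the barrier in electronic energy at B3LYP-D3(BJ)/def2-SVP in the gas phase is 3.8 kcal/mol higher than counted from the separated molecules. The depth of the complex is no sharp number here: in a double-zeta basis close partners borrow each other's basis functions, and that lowers both the complex and the transition state by a few kcal/mol against the separated molecules.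

What does the method change? One set of structures, the saddle point and the minima on both sides as optimised at B3LYP-D3(BJ)/def2-SVP, gives a barrier in electronic energy above the separated molecules in the gas phase of 13.2 kcal/mol at B3LYP-D3(BJ)/def2-SVP, 17.8 kcal/mol at M06-2X/6-311+G(d,p), 11.4 kcal/mol at PBE0-D3(BJ)/def2-SVP, 17.1 kcal/mol at ωB97X-D/def2-SVP and 18.8 kcal/mol at ωB97M-V/def2-TZVP. Now each move away from the method of the geometries. Going from B3LYP-D3(BJ)/def2-SVP to M06-2X/6-311+G(d,p)//B3LYP-D3(BJ)/def2-SVP, in electronic energy in the gas phase, raises the barrier, counted from the separated molecules, by 4.6 kcal/mol. Going from B3LYP-D3(BJ)/def2-SVP to PBE0-D3(BJ)/def2-SVP//B3LYP-D3(BJ)/def2-SVP, in electronic energy in the gas phase, lowers the barrier, counted from the separated molecules, by 1.8 kcal/mol. Going from B3LYP-D3(BJ)/def2-SVP to ωB97X-D/def2-SVP//B3LYP-D3(BJ)/def2-SVP, in electronic energy in the gas phase, raises the barrier, counted from the separated molecules, by 3.9 kcal/mol.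

Last comes the continuum around the molecules. Going from the gas phase to a conductor-like polarizable continuum model of acetonitrile at B3LYP-D3(BJ)/def2-SVP, in electronic energy, lowers the barrier, counted from the separated molecules, by 1.2 kcal/mol, and going from the gas phase to the SMD (solvation model based on density) continuum model of acetonitrile at B3LYP-D3(BJ)/def2-SVP, in electronic energy, lowers the barrier, counted from the separated molecules, by 2.2 kcal/mol. Going from the gas phase to a conductor-like polarizable continuum model of toluene at B3LYP-D3(BJ)/def2-SVP, in electronic energy, moves the barrier, counted from the separated molecules, by 0.6 kcal/mol: the two values count as about the same, and going from the gas phase to the SMD (solvation model based on density) continuum model of toluene at B3LYP-D3(BJ)/def2-SVP, in electronic energy, moves the barrier, counted from the separated molecules, by 0.9 kcal/mol: the two values count as about the same.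

Where does the step lead? It closes the six-membered ring of `N#CC1=CCC=C(C(F)(F)F)C1`. The path ends with a -67.4 kcal/mol reaction energy at ωB97M-V/def2-TZVP//B3LYP-D3(BJ)/def2-SVP in the gas phase, in electronic energy, between the minima at the two ends of the path. The method of the geometries has a -66.9 kcal/mol reaction energy at B3LYP-D3(BJ)/def2-SVP in the gas phase, in electronic energy, between the minima at the two ends of the path. The relaxed molecules give a -70.3 kcal/mol reaction energy at ωB97M-V/def2-TZVP//B3LYP-D3(BJ)/def2-SVP in the gas phase, in electronic energy, between the separate, relaxed molecules of the two sides. The blind forecast of -52.0 kcal/mol for the reaction energy in electronic energy between the separate, relaxed molecules of the two sides at ωB97M-V/def2-TZVP//B3LYP-D3(BJ)/def2-SVP in the gas phase lies 18.3 kcal/mol over the calculated value.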